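`C/[N+:1]([O-:5])=[CH:2]/C1CC1.c1cc(C[C:8]#[CH:3])co1`

The question is how high the barrier of this step stands and how far that number depends on the way it is counted. Start with the groups. The nitrone carbon C2 carries a cyclopropyl group and one hydrogen, and it is doubly bonded to N1. N1 bears a methyl group and the oxygen O5, and formally N1 is positive and O5 negative. In the alkyne, C3 is the terminal carbon with its hydrogen, while C8 carries a methylene that links it to a furan ring.

The reaction as drawn is `C/[N+:1]([O-:5])=[CH:2]/C1CC1.c1cc(C[C:8]#[CH:3])co1>>C[N:1]1[O:5][CH:3]=[C:8](Cc2ccoc2)[C@H:2]1C1CC1`.

The step drawn here, read from left to right, is a 1,3-dipolar cycloaddition of a nitrone to an alkyne.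

Two bonds form, C2-C8 and O5-C3, while C2-N1 drops to a single bond and C3-C8 drops from a triple to a double bond. The product ring has five atoms.

The forecaster judged the cyclopropyl group on C2 and the furylmethyl group on C8 to be only mildly influential. It reasoned that the furan ring would take no part. The forecaster argued that joining the two more substituted ends, C2 and C8, would be the less favourable regiochemistry for a terminal alkyne. One would then expect an allowed cycloaddition with a barrier somewhat above that of the alternative regiochemistry. The forecaster expected a downhill reaction because two pi bonds would give way to two new sigma bonds. It thought the weak nitrogen-oxygen single bond and the new ring would offset part of this gain.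

For the energies, unless something else is named, an energy here is an electronic energy at ωB97M-V/def2-TZVP on geometries from B3LYP-D3(BJ)/def2-SVP in the gas phase and a barrier is counted from the separated molecules. The calculation finds a 12.9 kcal/mol barrier in electronic energy above the separated molecules at ωB97M-V/def2-TZVP//B3LYP-D3(BJ)/def2-SVP in the gas phase. The blind forecast of 18.0 kcal/mol for the barrier in electronic energy above the separated molecules at ωB97M-V/def2-TZVP//B3LYP-D3(BJ)/def2-SVP in the gas phase lies 5.1 kcal/mol over the calculated value.

The starting point comes next, since the two partners can also meet in a complex, and that minimum is a zero of its own. The same saddle point then carries a 21.1 kcal/mol barrier in electronic energy above the complex of the two partners at ωB97M-V/def2-TZVP//B3LYP-D3(BJ)/def2-SVP in the gas phase. Counted from the complex of the two partners the barrier in electronic energy at B3LYP-D3(BJ)/def2-SVP in the gas phase is 10.3 kcal/mol higher than counted from the separated molecules. The depth of the complex is no sharp number here: in a double-zeta basis close partners borrow each other's basis functions, and that lowers both the complex and the transition state by a few kcal/mol against the separated molecules.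

The same geometries also serve other levels, and they yield a 7.9 kcal/mol barrier in electronic energy above the separated molecules at B3LYP-D3(BJ)/def2-SVP in the gas phase, a 14.8 kcal/mol barrier in electronic energy above the separated molecules at M06-2X/def2-TZVP//B3LYP-D3(BJ)/def2-SVP in the gas phase and a 13.4 kcal/mol barrier in electronic energy above the separated molecules at ωB97X-D/6-311+G(d,p)//B3LYP-D3(BJ)/def2-SVP in the gas phase. Step by step, from B3LYP-D3(BJ)/def2-SVP to M06-2X/def2-TZVP//B3LYP-D3(BJ)/def2-SVP the barrier, counted from the separated molecules, rises by 6.9 kcal/mol; both barriers are in electronic energy in the gas phase. Likewise, from B3LYP-D3(BJ)/def2-SVP to ωB97X-D/6-311+G(d,p)//B3LYP-D3(BJ)/def2-SVP the barrier, counted from the separated molecules, rises by 5.5 kcal/mol; both barriers are in electronic energy in the gas phase.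

The continuum media come last. Going from the gas phase to a conductor-like polarizable continuum model of acetonitrile at B3LYP-D3(BJ)/def2-SVP, in electronic energy, raises the barrier, counted from the separated molecules, by 4.8 kcal/mol, and going from the gas phase to the SMD (solvation model based on density) continuum model of acetonitrile at B3LYP-D3(BJ)/def2-SVP, in electronic energy, raises the barrier, counted from the separated molecules, by 4.7 kcal/mol. Going from the gas phase to a conductor-like polarizable continuum model of toluene at B3LYP-D3(BJ)/def2-SVP, in electronic energy, raises the barrier, counted from the separated molecules, by 2.6 kcal/mol, and going from the gas phase to the SMD (solvation model based on density) continuum model of toluene at B3LYP-D3(BJ)/def2-SVP, in electronic energy, raises the barrier, counted from the separated molecules, by 3.2 kcal/mol.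

What remains is where the step leads. The path ends at a reaction energy that comes to -41.6 kcal/mol in electronic energy between the minima at the two ends of the path at ωB97M-V/def2-TZVP//B3LYP-D3(BJ)/def2-SVP in the gas phase. Beside it stands a reaction energy that comes to -40.0 kcal/mol in electronic energy between the minima at the two ends of the path at B3LYP-D3(BJ)/def2-SVP in the gas phase. The two sides also show a reaction energy that comes to -50.1 kcal/mol in electronic energy between the separate, relaxed molecules of the two sides at ωB97M-V/def2-TZVP//B3LYP-D3(BJ)/def2-SVP in the gas phase. The blind forecast of -42.0 kcal/mol for the reaction energy in electronic energy between the separate, relaxed molecules of the two sides at ωB97M-V/def2-TZVP//B3LYP-D3(BJ)/def2-SVP in the gas phase lies 8.1 kcal/mol over the calculated value.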